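What the forecaster could see was the drawn reaction, `Br[C:4]([CH2:8][CH2:9][CH:6]=[CH2:7])=[CH2:5]>>Br[C:4](=[CH2:8])[CH2:5][CH2:7][CH:6]=[CH2:9]`, the bonds that change, and the level and medium at which the answer would be given. What it could not see was any number of the calculation: no energy, no length, no bond order.

The structures alone say a good deal. The reactant `C=CCCC(=C)Br` and the product `C=CCCC(=C)Br` are the same molecule with its carbon atoms relabelled. C9-C8, the single bond in the middle of the chain, breaks. C7-C5, between the two methylene ends of the double bonds, forms. C7-C6 and C4-C5 each drop to a single bond, while C6-C9 and C8-C4 each rise to a double bond. The six reacting carbon atoms make up a ring at the transition state, and its shape is a chair. The bromine atom stands on C4, which is bonded to both C8 and C5.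

From this the forecaster reasoned that the bromine would be the only feature able to distinguish the two directions of the reaction. It reasoned that an atom placed on C4 should treat C8 and C5 alike, and that it should likewise leave C9 and C7 equivalent. The forecaster concluded that the forming and the breaking bond should have equal lengths at the saddle point, and that the transition state should be central. On the barrier, the forecaster argued that a substituent on C4 would act on neither end of the new bond directly. It thought that the bromine might stabilise radical character next to it to a small degree, and that this should pull the two three-carbon units somewhat closer than in the unsubstituted parent. The forecaster expected the barrier to be a little below the parent's for the same reason, and it guessed the same value for both distances.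

Geometry comes before energy. The calculation gives 1.87 Å for C7-C5 and 1.87 Å for C9-C8 at the transition state. For reference, the breaking bond starts with C9-C8 at 1.54 Å at the reactant end of the path, and the forming bond ends with C7-C5 at 1.54 Å at the product end of the path.

How far each bond has come is a question of bond orders, and the charges are IAO charges and the bond orders are of Wiberg's kind, in the IAO basis, at B3LYP-D3(BJ)/def2-SVP. The calculation gives a bond order of 0.60 for C7-C5 at the transition state and a bond order of 0.60 for C9-C8. Within the unit that carries the bromine, it finds a bond order of 1.35 for C8-C4 and a bond order of 1.35 for C4-C5. In the other unit it finds a bond order of 1.37 for C6-C9 and a bond order of 1.37 for C7-C6. Expressed as progress, on average the two forming and breaking bonds stand at 50% of their change in bond order. As for the course of the path, along the path the bonds change in one stage.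

The remaining question is the height of the saddle point. A convention is needed here: unless something else is named, an energy here is a free energy (low modes after Grimme, 1 atm) at ωB97M-V/def2-TZVP on geometries from B3LYP-D3(BJ)/def2-SVP in the gas phase, and a barrier is counted from the reactant at its lowest located minimum. The calculation gives a barrier of 36.1 kcal/mol in free energy (low modes after Grimme, 1 atm) above the reactant at its lowest located minimum at ωB97M-V/def2-TZVP//B3LYP-D3(BJ)/def2-SVP in the gas phase. For the two sides it gives a reaction energy of 0.0 kcal/mol in free energy (low modes after Grimme, 1 atm) between the separate, relaxed molecules of the two sides at ωB97M-V/def2-TZVP//B3LYP-D3(BJ)/def2-SVP in the gas phase.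

The guesses can now be taken one at a time. On the place of the saddle point along the path, the blind forecast that the transition state would be central holds: the saddle point is central. On one of the two distances, the blind forecast of 1.93 Å for C7-C5 at the transition state came out 0.06 Å too long, which counts as a hit. On the other distance, the forecast of 1.93 Å for C9-C8 came out 0.06 Å too long, which counts as a hit. On the energy, the blind forecast of 33.0 kcal/mol for the barrier in free energy (low modes after Grimme, 1 atm) above the reactant at its lowest located minimum at ωB97M-V/def2-TZVP//B3LYP-D3(BJ)/def2-SVP in the gas phase came out 3.1 kcal/mol too low.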